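The drawing `C[N+:3]([C-:7](c1ccc(C(F)(F)F)cc1)[CH:2]=[CH2:9])=[CH2:8]>>C[N:3]1[C:7](c2ccc(C(F)(F)F)cc2)=[CH:2][CH2:9][CH2:8]1` asks for one bond to be made, C8-C9, and for none to be broken outright. The step drawn here, read from left to right, is a 1,5-electrocyclisation of a C-vinyl azomethine ylide. On the left stands the open-chain ylide `[CH2:9]=[CH:2][C-:7](c1ccc(C(F)(F)F)cc1)[N+:3](=[CH2:8])C`, whose reacting chain runs C8, N3, C7, C2, C9. N3 carries the formal positive charge and C7, its direct neighbour, the formal negative charge, so the molecule as a whole is neutral. Besides C7, N3 bears a methyl group and a double bond to C8. C7 is bonded to N3, to C2 and to a phenyl ring with a trifluoromethyl group in the para position. C2 bears one hydrogen and a double bond to C9. C8 and C9 are the two methylene ends of the chain, each with two hydrogens and no other substituent. On the right stands `C[N:3]1[CH2:8][CH2:9][CH:2]=[C:7]1c1ccc(C(F)(F)F)cc1`, a five-membered nitrogen heterocycle with no formal charges. Its ring runs N3, C7, C2, C9, C8 and back to N3, and the new bond C8-C9 closes it. N3-C8 drops to a single bond, and C2-C9 drops to a single bond. C7-C2 rises to a double bond, which places the ring's one carbon-carbon double bond between the aryl-bearing C7 and C2. C8 and C9 are ring methylene carbons on this side, with C8 bonded to N3 and C9 bonded to C2. All energies are electronic energies in the gas phase; a reaction energy is the difference between the reactant and the product, each at its lowest located minimum; the geometries come from B3LYP-D3(BJ)/def2-SVP and stay the same at both levels. At B3LYP-D3(BJ)/def2-SVP this step's reaction energy is -38.0 kcal/mol; at B3LYP-D3(BJ)/def2-TZVP it is -35.7 kcal/mol, a shift of +2.3 kcal/mol. Within the class, over 124 counted steps, shifts run from +2.3 kcal/mol to +3.9 kcal/mol in eight cases of ten, with a median of +2.9 kcal/mol; this step, one of those counted, lies at the lower end of that span. With a further step of this class in hand, the class's rule gives that step's reaction energy at B3LYP-D3(BJ)/def2-TZVP as the one at B3LYP-D3(BJ)/def2-SVP plus 2.9 kcal/mol, usually to within 1.0 kcal/mol, as far as that span reaches from the median; it is the shift's spread that the margin measures: how near either level comes to the true value is another matter. For this step the rule yields -38.0 kcal/mol plus 2.9 kcal/mol, that is -35.1 kcal/mol, where B3LYP-D3(BJ)/def2-TZVP gives -35.7 kcal/mol, a gap of 0.6 kcal/mol, inside the margin.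

How often such an estimate holds was counted on some computed cases of the class; for further cases it may hold less often.

This step's reaction energy is better taken from ωB97M-V/def2-TZVP, which on the same geometries gives -46.3 kcal/mol.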